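Let us put the step on the board: `C[C:9](=O)[C:1]1(C2CCC2)[CH:4]=[CH:5][CH:2]=[CH:7]1>>C[C:9](=O)[C@H:4]1[C:1](C2CCC2)=[CH:7][CH:2]=[CH:5]1`. C9-C1 has to break and C9-C4 has to form, so the acyl carbon C9 changes its ring partner from C1 to C4. As drawn, from left to right, this step is a [1,5]-sigmatropic shift of an acyl group around a cyclopentadiene ring.

We read the rest off the two drawings. One molecule goes in and one molecule comes out, and the carbon ring has five members on both sides of the arrow. In the reactant, C1 carries both the acyl group and the cyclobutyl group, and C4 carries one hydrogen. In the product, C1 keeps the cyclobutyl group, and C4 carries the acyl group beside its hydrogen. C5, C2 and C7 carry one hydrogen each on both sides of the arrow. The double bonds have to move as well: C1-C7 rises to a double bond and C5-C2 rises to a double bond, while C4-C5 drops to a single bond and C2-C7 drops to a single bond.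

Now, what do we mean when we say the barrier of this step? From which structure do we count it? What does it come to when we keep the structures and change the level? And where does the step lead?

We fix our convention on the board: unless something else is named, an energy here is an electronic energy at ωB97M-V/def2-TZVP on geometries from B3LYP-D3(BJ)/def2-SVP in the gas phase and a barrier is counted from the reactant at its lowest located minimum. For the shift of C9 from C1 to C4, the calculation gives a 22.0 kcal/mol barrier in electronic energy above the reactant at its lowest located minimum at ωB97M-V/def2-TZVP//B3LYP-D3(BJ)/def2-SVP in the gas phase.

The reactant at its lowest located minimum is one starting point. The minimum at the reactant end of the path is a starting point of its own, and we ask what the count from there comes to. From that minimum, the computed path has a 22.0 kcal/mol barrier in electronic energy above the minimum at the reactant end of the path at ωB97M-V/def2-TZVP//B3LYP-D3(BJ)/def2-SVP in the gas phase.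

Next we leave every structure where it stands and change only the way we compute the energy on it. Which number does each level write beside the same saddle point? Keeping the structures of the saddle point and of the minima on both sides as B3LYP-D3(BJ)/def2-SVP gave them, the barrier in electronic energy above the reactant at its lowest located minimum in the gas phase is 19.4 kcal/mol at B3LYP-D3(BJ)/def2-SVP, 20.4 kcal/mol at M06-2X/6-31G(d), 17.9 kcal/mol at PBE0-D3(BJ)/def2-SVP and 22.0 kcal/mol at ωB97M-V/def2-TZVP.

We now compare each new value with the one from the level that produced the geometries. With B3LYP-D3(BJ)/def2-SVP as the reference, M06-2X/6-31G(d)//B3LYP-D3(BJ)/def2-SVP moves the barrier, counted from the reactant at its lowest located minimum, by no more than 1.0 kcal/mol, in electronic energy in the gas phase: the two values count as about the same. Then we turn to the second comparison. With B3LYP-D3(BJ)/def2-SVP as the reference, PBE0-D3(BJ)/def2-SVP//B3LYP-D3(BJ)/def2-SVP gives a barrier, counted from the reactant at its lowest located minimum, that is 1.5 kcal/mol lower, in electronic energy in the gas phase.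

That leaves the product end of the path, where C9 is bonded to C4. The step has a reaction energy of -2.3 kcal/mol in electronic energy between the minima at the two ends of the path at ωB97M-V/def2-TZVP//B3LYP-D3(BJ)/def2-SVP in the gas phase. The step shows a reaction energy of -2.8 kcal/mol in electronic energy between the minima at the two ends of the path at B3LYP-D3(BJ)/def2-SVP in the gas phase.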